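The reactant is a nitrone as drawn: a positively charged nitrogen bearing an oxide oxygen, doubly bonded to a hydroxy-substituted carbon and singly bonded to the carbonyl carbon of a primary amide group. The product carries that amide group on the hydroxy-bearing carbon, beside a nitroso group. The labelled reaction is `N[C:1](=O)/[N+:4]([O-:5])=[CH:9]\O>>N[C:1](=O)[CH:9](O)[N:4]=[O:5]`. C9-C1 forms and C1-N4 breaks, a shift of the amide group between neighbouring atoms.

Reactant end of the path, transition state, product end: in that order, the labelled atoms' IAO charges, at B3LYP-D3(BJ)/def2-SVP, in e: O5 -0.58, -0.49, -0.24; N4 0.13, -0.04, 0.09; C1 0.48, 0.44, 0.41; C9 0.19, 0.21, 0.12. N4 is the nitrogen drawn with the positive formal charge in the nitrone and as the neutral nitroso nitrogen in the product, and N4 is more negative at the transition state than at either end of the path: by 0.17 e than at the reactant end, by 0.13 e than at the product end.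

Once more in the order reactant end of the path, transition state, product end, the bonds that change have these Wiberg orders (IAO basis, at B3LYP-D3(BJ)/def2-SVP): C9-C1 0.01, 0.25, 0.89; C1-N4 0.91, 0.23, 0.01; N4-O5 1.16, 1.35, 1.92; C9-N4 1.43, 1.34, 0.92. C1 is the amide carbonyl carbon, the atom that migrates from the nitrogen to the hydroxy-bearing carbon C9; in the computed path at the transition state C1-N4, which breaks, has gone through 75% of its change in bond order, the most among the bonds that form or break, and C9-C1, which forms, through 27%, the least. Over the bonds that form or break (C9-C1 and C1-N4), and not over those that only change their order, the synchronicity at the transition state comes to 0.53; at 1 all of them would have gone through the same share of their change in bond order. C1, N4 and C9 make up the three-membered ring of the transition state, while the oxide oxygen O5 stands outside that ring. The transition state has a single imaginary frequency of 400i cm-1; of the stretching of the two forming and breaking bonds in that mode C9-C1 makes up the largest share, 67%.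

Three changing bonds end at N4: the one to the amide carbon, the one to the oxide oxygen and the one to the hydroxy-bearing carbon. Reactant end of the path, transition state, product end: in that order, the sum of the Wiberg orders of the changing bonds that end at one atom: N4 (C1-N4, N4-O5 and C9-N4): 3.50, 2.92, 2.85, the transition state's neither the lowest nor the highest of the three by as much as 0.10. Where a labelled atom with two or more changing bonds is more negative at the transition state than at either end of the path, the sum of these bonds' orders is lowest at the transition state, by 0.10 or more against both ends, in 95 of every 100 such atoms in the steps computed for this set as this one was, neither lowest nor highest by that much in 5, and highest in 0; N4 belongs to the 5 in which it is neither.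

For this migration of the amide group the calculation gives a barrier of 46.7 kcal/mol in electronic energy above the minimum at the reactant end of the path at ωB97M-V/def2-TZVP//B3LYP-D3(BJ)/def2-SVP in the gas phase.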